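On seeing the two structures, the forecaster thought of the five-membered ring as a lock on the reactive shape of its four unsaturated carbons. The step as drawn is `N#C[C:2]1=[CH:8][CH:4]=[CH:3]C1.O=[N+]([O-])[C:5]#[C:9]C(F)(F)F>>N#C[C@:2]12C[C@H:3]([CH:4]=[CH:8]1)[C:5]([N+](=O)[O-])=[C:9]2C(F)(F)F`. The step drawn here, read from left to right, is a Diels-Alder reaction with an alkyne as the dienophile. Partner A is `N#C[C:2]1=[CH:8][CH:4]=[CH:3]C1`, which bears C2, C3, C4 and C8, and partner B is `O=[N+]([O-])[C:5]#[C:9]C(F)(F)F`, which bears C5 and C9.

In partner A the ring holds double bonds between C2 and C8 and between C4 and C3, a methylene group closes the ring between C3 and C2, and the cyano group stands on C2. In partner B the triple bond joins C5, which bears the nitro group, to C9, which bears the trifluoromethyl group. Two bonds form, C2-C9 and C3-C5, and the reacting atoms C2, C8, C4, C3, C5 and C9 make up a ring of six atoms at the transition state. On the way to the product C8-C4 rises to a double bond, C2-C8 and C4-C3 each drop to a single bond, and the triple bond C9-C5 becomes a double bond. The methylene group ends up as the one-carbon bridge of a bicyclic product.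

The forecaster reasoned that the locked shape would remove the usual conformational penalty. It reasoned that the nitro group and the trifluoromethyl group would leave the empty orbital of the alkyne very low-lying, and that the alkyne would be eager to accept electron density. The forecaster judged that the cyano group on C2 would deactivate partner A, and that the pairing would be imperfectly matched. The barrier should therefore sit above that of the same alkyne with a ring free of the cyano group. The forecaster expected the entropy lost in bringing two molecules together to add to the free-energy barrier. The two forming bonds were expected to be unequal. The forecaster argued that C2 would become a fully substituted bridgehead and would carry the smaller frontier coefficient. It reasoned that C9 would bring the trifluoromethyl group to the same bond, and that C2-C9 should be the long bond at the transition state. The bond from the unsubstituted C3 to the nitro-bearing C5 should be the shorter one. A reactive dienophile should give a transition state neither very early nor very late, and the forecaster concluded that it would be central.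

The calculation joins the two sides through a saddle point with a single imaginary frequency of 323i cm-1. The path runs in one stage. The optimised saddle point has C2-C9 at 2.42 Å at the transition state. The forecast of 2.38 Å for C2-C9 is 0.04 Å shorter than the calculated value and counts as a hit. At the other end of the alkyne the same structure has C3-C5 at 2.20 Å. The forecast of 2.18 Å for C3-C5 is 0.02 Å shorter than the calculated value and counts as a hit. For comparison, the computed path closes with C2-C9 at 1.56 Å at the product end of the path and C3-C5 at 1.53 Å. The motion along the imaginary mode divides as well: of the stretching of the two forming bonds in the imaginary mode, C2-C9 makes up 35%, and of the stretching of the two forming bonds in the imaginary mode, C3-C5 makes up 65%.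

How far have the bonds come at this point? Charges are IAO charges and bond orders are Wiberg bond orders in the IAO basis, at B3LYP-D3(BJ)/def2-SVP. The saddle point carries a bond order of 0.23 for C2-C9 at the transition state and a bond order of 0.29 for C3-C5. In the ring of partner A the computed values are a bond order of 1.43 for C2-C8, a bond order of 1.38 for C8-C4 and a bond order of 1.46 for C4-C3, and the alkyne has a bond order of 2.40 for C9-C5. C2-C9 has made 24% of its change in bond order, and C3-C5 has made 30% of its change in bond order. The two forming bonds have made 27% of their change in bond order on average, with a synchronicity of 0.90 at the transition state. On the place of the saddle point along the path, the blind forecast that the transition state would be central does not hold: this is an early transition state.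

The frontier orbitals come next, and partner A has the HOMO of partner A at -6.7 eV at B3LYP-D3(BJ)/def2-SVP and the LUMO of partner A at -1.9 eV at B3LYP-D3(BJ)/def2-SVP. Partner B has the HOMO of partner B at -8.9 eV at B3LYP-D3(BJ)/def2-SVP and the LUMO of partner B at -3.7 eV at B3LYP-D3(BJ)/def2-SVP. The gap from the HOMO of partner B to the LUMO of partner A at B3LYP-D3(BJ)/def2-SVP, 7.0 eV, is larger than the gap from the HOMO of partner A to the LUMO of partner B at B3LYP-D3(BJ)/def2-SVP, 3.0 eV. Charge moves between the two molecules along the same line: partner A has given up 0.21 e of charge at the transition state, and partner B has taken up 0.21 e of charge at the transition state.

Turning to the energetics, energies are given in free energy (low modes after Grimme, 1 atm) at B3LYP-D3(BJ)/def2-TZVP//B3LYP-D3(BJ)/def2-SVP in the gas phase and a barrier is counted from the separated molecules, unless something else is named. The saddle point can be split into the deformation of each molecule and the interaction between them: the 11.2 kcal/mol of electronic energy to distort partner A, the 11.7 kcal/mol of electronic energy to distort partner B and the electronic interaction energy of -19.0 kcal/mol between them add up to the barrier of 3.9 kcal/mol in electronic energy above the separated molecules at B3LYP-D3(BJ)/def2-SVP in the gas phase. A continuum medium enters as one further check: going from the gas phase to the SMD (solvation model based on density) continuum model of acetonitrile at B3LYP-D3(BJ)/def2-SVP, in electronic energy, moves the barrier, counted from the separated molecules, by 0.7 kcal/mol: the two values count as about the same. The step as a whole carries a -20.6 kcal/mol reaction energy in free energy (low modes after Grimme, 1 atm) between the separate, relaxed molecules of the two sides at B3LYP-D3(BJ)/def2-TZVP//B3LYP-D3(BJ)/def2-SVP in the gas phase. For the climb itself, one set of structures, the saddle point and the minima on both sides as optimised at B3LYP-D3(BJ)/def2-SVP, gives a barrier in free energy (low modes after Grimme, 1 atm) above the separated molecules in the gas phase of 19.1 kcal/mol at B3LYP-D3(BJ)/def2-SVP, 18.4 kcal/mol at B3LYP-D3(BJ)/6-31G(d), 20.6 kcal/mol at PBE0-D3(BJ)/def2-TZVP, 23.2 kcal/mol at ωB97X-D/def2-SVP and 22.7 kcal/mol at B3LYP-D3(BJ)/def2-TZVP. The blind forecast of 24.0 kcal/mol for the barrier in free energy (low modes after Grimme, 1 atm) above the separated molecules at B3LYP-D3(BJ)/def2-TZVP//B3LYP-D3(BJ)/def2-SVP in the gas phase lies 1.3 kcal/mol over the calculated value and counts as a hit. For steps much like this one the more reliable ωB97M-V/def2-TZVP puts the reaction energy about 10 kcal/mol lower than B3LYP-D3(BJ)/def2-TZVP does, which would make it about -31 kcal/mol in free energy for this step.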